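Bonds to keep track of in `C/[CH:3]=[CH:9]/[CH2:2][SiH2:8]c1ccc(C(F)(F)F)cc1>>C[C@H:3]([CH:9]=[CH2:2])[SiH2:8]c1ccc(C(F)(F)F)cc1`: Si8-C3 forms and Si8-C2 breaks. The step drawn here, read from left to right, is a 1,3-silyl shift of an allylsilane. Reading the left side: C2 is a methylene carbon carrying the silyl group, C9 is the middle carbon of the three, C3 carries the methyl group, and the drawn double bond runs between C9 and C3. Reading the right side: silicon now stands on C3, which also carries the methyl group, one hydrogen and the vinyl group, and the drawn double bond runs between C2 and C9, with C2 as a terminal methylene end. So C2-C9 rises to a double bond and C9-C3 drops to a single bond. Silicon keeps its two hydrogens and its aryl ring through the whole step, and the trifluoromethyl group stays para to silicon on that ring. Both sides have the same formula, so this is one molecule rearranging, with no partner coming in.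

Open points for these notes. How high is the barrier for carrying silicon from C2 to C3? How far does that number differ from one level to the next? What reaction energy comes with the step?

Geometry comes first: the saddle point and the minima on both sides were optimised at B3LYP-D3(BJ)/def2-SVP in the gas phase, and every other level here is a single point on those geometries. The level is B3LYP-D3(BJ)/def2-SVP in the gas phase and the energies are given in electronic energy, unless something else is named; a barrier is counted from the reactant at its lowest located minimum.

Shifts before barriers, so that the differences stand on their own. Start with the dispersion term alone: at B3LYP-D3(BJ)/def2-SVP, in electronic energy, the D3(BJ) dispersion term moves the barrier, counted from the reactant at its lowest located minimum, by 0.3 kcal/mol, which counts as about the same. Next, a change of basis set: set against B3LYP-D3(BJ)/def2-SVP, B3LYP-D3(BJ)/def2-TZVP//B3LYP-D3(BJ)/def2-SVP lowers the barrier, counted from the reactant at its lowest located minimum, by 1.3 kcal/mol, both in electronic energy in the gas phase. Now a change of functional: set against B3LYP-D3(BJ)/def2-SVP, ωB97X-D/def2-SVP//B3LYP-D3(BJ)/def2-SVP moves the barrier, counted from the reactant at its lowest located minimum, by 0.4 kcal/mol, which counts as about the same, both in electronic energy in the gas phase. Then both changes at once: set against B3LYP-D3(BJ)/def2-SVP, ωB97X-D/def2-TZVP//B3LYP-D3(BJ)/def2-SVP lowers the barrier, counted from the reactant at its lowest located minimum, by 1.6 kcal/mol, both in electronic energy in the gas phase.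

Now the barriers themselves, in the same order. Carrying silicon from C2 to C3 meets a barrier of 48.8 kcal/mol in electronic energy above the reactant at its lowest located minimum at B3LYP-D3(BJ)/def2-SVP in the gas phase. Next in line stands a barrier of 49.1 kcal/mol in electronic energy above the reactant at its lowest located minimum at B3LYP/def2-SVP//B3LYP-D3(BJ)/def2-SVP in the gas phase. The change of basis set gives a barrier of 47.4 kcal/mol in electronic energy above the reactant at its lowest located minimum at B3LYP-D3(BJ)/def2-TZVP//B3LYP-D3(BJ)/def2-SVP in the gas phase. The change of functional gives a barrier of 49.2 kcal/mol in electronic energy above the reactant at its lowest located minimum at ωB97X-D/def2-SVP//B3LYP-D3(BJ)/def2-SVP in the gas phase. Both changes at once give a barrier of 47.2 kcal/mol in electronic energy above the reactant at its lowest located minimum at ωB97X-D/def2-TZVP//B3LYP-D3(BJ)/def2-SVP in the gas phase.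

Last open point: the two ends of the step, `C/C=C/C[SiH2]c1ccc(C(F)(F)F)cc1` and `C=C[C@@H](C)[SiH2]c1ccc(C(F)(F)F)cc1`, with the saddle point left aside. These two come with a reaction energy of 4.0 kcal/mol in electronic energy between the separate, relaxed molecules of the two sides at B3LYP-D3(BJ)/def2-SVP in the gas phase. Next in line stands a reaction energy of 4.7 kcal/mol in electronic energy between the separate, relaxed molecules of the two sides at B3LYP/def2-SVP//B3LYP-D3(BJ)/def2-SVP in the gas phase. The change of basis set gives a reaction energy of 3.7 kcal/mol in electronic energy between the separate, relaxed molecules of the two sides at B3LYP-D3(BJ)/def2-TZVP//B3LYP-D3(BJ)/def2-SVP in the gas phase. The change of functional gives a reaction energy of 3.9 kcal/mol in electronic energy between the separate, relaxed molecules of the two sides at ωB97X-D/def2-SVP//B3LYP-D3(BJ)/def2-SVP in the gas phase. Both changes at once give a reaction energy of 3.6 kcal/mol in electronic energy between the separate, relaxed molecules of the two sides at ωB97X-D/def2-TZVP//B3LYP-D3(BJ)/def2-SVP in the gas phase.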